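Exam question: trace the step `N#C[C:2](=[CH2:8])[CH-:6][N+:3]#[C:1]c1cc(F)cc(F)c1>>N#C[C:2]1=[CH:6][N:3]=[C:1](c2cc(F)cc(F)c2)[CH2:8]1` along its path from the reactant end to the product end, and state where its transition state lies and how high its barrier stands.

The bond to be made is C1-C8, and the drawing shows no bond that breaks. Drawn orders shift as well: C2-C8 drops to a single bond, C6-C2 rises to a double bond, and C1-N3, drawn triple on the left, is drawn double on the right. In the reactant, C8 is the methylene end of the vinyl group on C2, and C2 also bears the cyano group. C1 carries the difluorophenyl group and is triply bonded to N3. N3 has a formal positive charge, and its neighbour C6 has a formal negative charge. C6 is bonded to C2, so the atoms run as a chain from C8 through C2, C6 and N3 to C1, and the new bond joins the two ends of that chain. The product is drawn as a five-membered ring with no formal charges, and it has a cyano group and a difluorophenyl group as substituents. In that ring C8 is a methylene carbon between C1 and C2, and C6 carries one hydrogen between C2 and N3.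

As drawn, from left to right, this step is a 1,5-electrocyclisation of a C-vinyl nitrile ylide.

For everything below, the level is B3LYP-D3(BJ)/def2-SVP in the gas phase, the energies are given in electronic energy and a barrier is counted from the minimum at the reactant end of the path, unless something else is named. In the same way, bond orders are Wiberg bond orders in the IAO basis.

The atoms to watch along the path are C1 and C8. The point at 2% of the stretch of the path in which the bonds change has an electronic energy at B3LYP-D3(BJ)/def2-SVP in the gas phase of 7.9 kcal/mol above the minimum at the reactant end of the path, with 2.76 Å for C1-C8 (bond order 0.15).

The transition state is the next thing to place on this path. Where does the transition state lie? 29% of the stretch of the path in which the bonds change lies before the transition state.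

How high is the barrier? The calculation gives a 10.8 kcal/mol barrier in electronic energy above the minimum at the reactant end of the path at B3LYP-D3(BJ)/def2-SVP in the gas phase. Right beside it stands an 8.8 kcal/mol barrier in electronic energy above the minimum at the reactant end of the path at ωB97M-V/def2-TZVP//B3LYP-D3(BJ)/def2-SVP in the gas phase.

How far has the bond change come at the transition state? Judged by how far the bond change has come at the transition state, 24% (under 40% early, over 60% late), the transition state is early; the per cent of the stretch says where it lies on the way, which is another measure. The path runs in one stage.

At which point of the stretch does C1-C8 reach the midpoint of its change? C1-C8 has made half of its change by 48% of the stretch of the path in which the bonds change.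

C1-C8 is again the bond to look at. The point at 77% of the stretch of the path in which the bonds change has an electronic energy at B3LYP-D3(BJ)/def2-SVP in the gas phase of 12.5 kcal/mol below the minimum at the reactant end of the path, with 1.90 Å for C1-C8 (bond order 0.84). The point at 77% of that stretch is not the path's end: its energy stands 34.6 kcal/mol above the minimum at the product end of the path. The calculation assigns the step a reaction energy that comes to -47.1 kcal/mol in electronic energy between the minima at the two ends of the path at B3LYP-D3(BJ)/def2-SVP in the gas phase.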